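The bonds to be made and broken can be read off the reaction as drawn: `C[B:5](C)[CH2:2]/[CH:6]=[CH:7]\c1ccccc1>>C[B:5](C)[C@H:7](c1ccccc1)[CH:6]=[CH2:2]`. B5-C7 forms, and B5-C2 breaks. The step drawn here, read from left to right, is a 1,3-borotropic shift of an allylboron compound.

In the reactant, B5 is a neutral boron atom with three bonds, all of them to carbon: two go to methyl groups and the third goes to C2. C2 is a methylene carbon bearing two hydrogens, and a single bond joins it to C6. C6 and C7 share the one double bond of the three-carbon chain, and each of them bears one hydrogen. C7 also bears a phenyl ring. The double bond is drawn in the Z form, with C2 and the phenyl ring on the same side. Boron therefore stands at one end of the chain and the phenyl ring at the other, and C2 and C6 lie between B5 and C7.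

Four atoms take part in the change: B5, C2, C6 and C7. Besides the two bonds to boron, two bonds within the chain change. C2-C6 rises to a double bond, and C6-C7 drops to a single bond. No bond to hydrogen forms or breaks, the two methyl groups remain on B5, and the phenyl ring remains on C7. Reactant and product are isomers.

What is new in the product is a carbon bearing both boron and phenyl, and a terminal double bond. C7 now bears B5, the phenyl ring, C6 and one hydrogen, and it is drawn as a stereocentre of one defined configuration. C2 is now the methylene end of a vinyl group.

Both barriers count from the reactant at its lowest located minimum, at B3LYP-D3(BJ)/def2-SVP, with geometries and harmonic frequencies of that level, as an ideal gas at 298.15 K and 1 atm; in this class one molecule passes through the saddle point. From electronic to Gibbs free energy a barrier adds three changes: zero-point energy, thermal enthalpy, and entropy times minus the temperature. 16.7 kcal/mol in electronic energy, 20.8 kcal/mol in free energy: a correction of +4.1 kcal/mol. By itself the entropy term is +4.0 kcal/mol: on one molecule's way to the saddle point, translation and nearly all rotation stay as they were. Over 131 counted reactions of the class: a median of +2.8 kcal/mol, +1.4 kcal/mol to +4.1 kcal/mol for four in five; here it lies at the upper end of that range. A margin of 1.4 kcal/mol around the electronic barrier plus 2.8 kcal/mol took in at least four in five of these reactions: keep it for a further reaction. For this reaction the sum is 19.5 kcal/mol, the computed barrier 20.8 kcal/mol: a gap of 1.3 kcal/mol, inside the margin.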